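The bonds to be made and broken are read from the two sides of the reaction as drawn: `c1ccc(-[c:11]2[n:8][cH:5][cH:2][n:1][n:6]2)cc1.CS[CH:9]=[CH2:3]>>CS[C@@H:9]1[C@:11]2(c3ccccc3)[N:8]=[CH:5][C@@H:2]([N:1]=[N:6]2)[CH2:3]1`. The step drawn here, read from left to right, is a Diels-Alder reaction of an azine with an alkene or allene.

C11-C9 and C2-C3 are the two new bonds, and each joins a ring carbon of the azine to a carbon of the alkene. No pair of bonded atoms comes apart in the drawing; what the reactants give up is multiple-bond character. On the left stands a phenyl-substituted triazine, a ring of three nitrogen and three carbon atoms, with N1 and N6 adjacent. Beside it stands methyl vinyl sulfide, the second reactant. C11 carries the phenyl group and C2 carries one hydrogen. In the alkene, C9 carries the sulfur of the methylthio group and one hydrogen, while C3 is a methylene end. As drawn, the sulfur-bearing C9 bonds to the phenyl-bearing C11, and the methylene C3 bonds to C2. C9-C3 drops to a single bond. In the former azine ring, C11-N6, C11-N8, N1-C2 and C5-C2 each drop to a single bond, while N6-N1 and N8-C5 each rise to a double bond. On the right stands one molecule, a bicycle with C11 and C2 as its bridgeheads, which are linked by three bridges of two atoms each: N6-N1, N8-C5 and C9-C3. C9, C11 and C2 are drawn as stereocentres with defined configuration.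

Everything here is at B3LYP-D3(BJ)/def2-SVP in the gas phase, the geometries and harmonic frequencies too; throughout this class two molecules become one; both reaction energies are taken between the separate, relaxed molecules of the two sides, the reactant side's energy being taken off the product side's; each species counts as an ideal gas at 1 atm, 298.15 K. This step has an electronic reaction energy of -10.8 kcal/mol; in free energy it stands at 7.8 kcal/mol: a correction of +18.6 kcal/mol. +16.0 kcal/mol is the entropy term by itself: two freely moving molecules have become one, which trades translation and rotation for vibration; the rest of the correction, +2.6 kcal/mol, is zero-point energy and thermal enthalpy. Taking every class together, over 22,021 computed steps in which two molecules become one, none larger than 28 non-hydrogen atoms, +18.1 kcal/mol is the median correction, and from +16.1 kcal/mol to +19.7 kcal/mol lie four in five; without a class to go by, the estimate is the electronic reaction energy plus 18.1 kcal/mol, give or take 2.0 kcal/mol. That margin comes from the classes counted, most of them cycloadditions, and does not hold for every class: many steps that join two molecules add only about 15 kcal/mol. Within the class, over 586 counted steps, the correction has its median at +18.7 kcal/mol; +17.4 kcal/mol to +20.2 kcal/mol holds four of five; the step told here stands inside that range. On a further step of the class the estimate of the reaction energy in free energy is its electronic reaction energy plus 18.7 kcal/mol, give or take 1.5 kcal/mol, as far as that range reaches from the median; the two margins come from how far the corrections scatter; the error of the level itself is in neither. On this step the coarser rule gives 7.3 kcal/mol against 7.8 kcal/mol computed: 0.5 kcal/mol apart, inside the coarser rule's margin of 2.0 kcal/mol. By the class's rule the estimate is -10.8 kcal/mol plus 18.7 kcal/mol, or 7.9 kcal/mol: a gap of 0.1 kcal/mol to the computed 7.8 kcal/mol, inside that rule's margin of 1.5 kcal/mol; on this step the class's rule is the closer of the two. This step's electronic reaction energy is better taken from ωB97M-V/def2-TZVP, which on the same geometries gives -16.1 kcal/mol.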